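The bonds to break in `N#Cc1cccc([C@:7]2(C(F)(F)F)[CH2:5][C:4](=O)[O:8]2)c1>>N#Cc1cccc([C:7](C(F)(F)F)=[CH2:5])c1.O=[C:4]=[O:8]` are C5-C4 and C7-O8, and the bonds that rise to double bonds are C5-C7 and O8-C4. The step drawn here, read from left to right, is a loss of carbon dioxide from a beta-lactone ([2+2] cycloreversion to an alkene).

The reactant `N#Cc1cccc([C@:7]2(C(F)(F)F)[CH2:5][C:4](=O)[O:8]2)c1` is built on a four-membered ring of C7, C5, C4 and O8. C4 is the carbonyl carbon of that ring: it carries a carbonyl oxygen outside the ring, an atom with no label, and it is joined to C5 on one side and to O8 on the other. O8 is the single-bonded ring oxygen of the lactone, linked to C4 and to C7. C5 is a methylene group, with two hydrogens and no other substituent, and it lies between C4 and C7. C7 is the quaternary carbon of the ring and the one stereocentre of the molecule. Besides C5 and O8, it bears a trifluoromethyl group and an aryl ring. That aryl ring is a benzene ring with a cyano group meta to the point where C7 is attached. The trifluoromethyl group, the aryl ring and the cyano group have no bond on the list of changes, and each stands as drawn on both sides of the arrow.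

The right-hand side holds two molecules. In `[CH2:5]=[C:7](c1cccc(C#N)c1)C(F)(F)F`, C7 and C5 now share a double bond, which leaves C7 with the trifluoromethyl group and the aryl ring and makes C5 a terminal methylene end; the stereocentre is gone. In `O=[C:4]=[O:8]`, C4 now bears two double bonds to oxygen, one of them to O8.

Electronic energies in the gas phase, barriers from the reactant at its lowest located minimum; both levels on geometries from B3LYP-D3(BJ)/def2-SVP. From M06-2X/def2-TZVP to ωB97M-V/def2-TZVP this step's barrier goes from 47.9 kcal/mol to 47.4 kcal/mol: by -0.5 kcal/mol. Of its class 167 steps are computed alike: for them that move has a median of -0.6 kcal/mol, and eight of ten lie between -1.2 kcal/mol and 0.0 kcal/mol: this step lies inside that span. What to allow for on a next step of this class computed alike: 0.6 kcal/mol around the barrier at M06-2X/def2-TZVP with the class's median added, as in eight of ten or more of these steps. For this step the sum is 47.3 kcal/mol and the barrier at ωB97M-V/def2-TZVP 47.4 kcal/mol: 0.1 kcal/mol apart, within the allowance; without the median added the miss is 0.5 kcal/mol; this step is itself among the 167 steps counted.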